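`N#CC[C:2]#[N+:7][S-:6].C[C:1](C)=[CH:8]c1ncco1>>C[C:1]1(C)[C:2](CC#N)=[N:7][S:6][C@@H:8]1c1ncco1`

`FC(F)[C:2]#[N+:7][S-:6].C[C:1](C)=[CH:8]c1ncco1>>C[C:1]1(C)[C:2](C(F)F)=[N:7][S:6][C@@H:8]1c1ncco1`

As drawn, from left to right, either reaction is a 1,3-dipolar cycloaddition of a nitrile sulfide to an alkene.

Both the cyanomethyl member and the difluoromethyl member use the same alkene, in which C1 carries two methyl groups and is doubly bonded to C8, while C8 carries one hydrogen and an oxazole ring, attached through the ring carbon that lies between the ring oxygen and the ring nitrogen. The other partner has the same reacting chain of three atoms in each member: C2 is triply bonded to N7, and N7 is singly bonded to S6, with a formal positive charge on N7 and a formal negative charge on S6. Two bonds form in each reaction: C2-C1 joins the nitrile carbon to the alkene carbon bearing the methyl groups, and S6-C8 joins the sulfur to the alkene carbon bearing the oxazole ring. C1-C8 drops to a single bond, and C2-N7 is drawn as a double bond in the product. The one change between the members is the group on C2, an atom that takes part in a new bond. In the cyanomethyl member this group is a methylene carbon carrying a cyano group; in the difluoromethyl member it is a carbon carrying two fluorines and one hydrogen. Each product holds a five-membered ring of three carbons, one nitrogen and one sulfur. In that ring, C1 keeps both methyl groups, C8 keeps the oxazole ring, and the varied group stays on C2.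

The barriers are told in electronic energy, in the gas phase; the two barriers have one kind of zero: the separated molecules; two barriers that lie 1.0 kcal/mol or less apart count as too close to call; one set of geometries, from B3LYP-D3(BJ)/def2-SVP, serves both levels. At B3LYP/def2-SVP one finds a barrier of 15.2 kcal/mol for the cyanomethyl member and of 12.5 kcal/mol for the difluoromethyl member; between the two lies a gap of 2.7 kcal/mol, the difluoromethyl member being the lower. The cyanomethyl member's barrier stands at 3.4 kcal/mol and the difluoromethyl member's at 2.0 kcal/mol at B3LYP-D3(BJ)/def2-SVP, a gap of 1.4 kcal/mol with the difluoromethyl member as the lower. The barriers move by -11.8 kcal/mol for the cyanomethyl member and by -10.5 kcal/mol for the difluoromethyl member between B3LYP/def2-SVP and B3LYP-D3(BJ)/def2-SVP; the difluoromethyl member's barrier less the cyanomethyl member's makes a gap of -2.7 kcal/mol before the change and of -1.4 kcal/mol after, a move of 1.3 kcal/mol. Across 522 counted pairs of 364 reactions in this class, by size, the median move is 9.3 kcal/mol for a barrier and 0.6 kcal/mol for a gap, and eight gaps of ten move by 1.8 kcal/mol or less; counted over the 317 pairs whose gap is called at B3LYP/def2-SVP: the same order at B3LYP-D3(BJ)/def2-SVP in 227, the other order in 8, too close to call in 82; this pair is among those counted. For a further pair of this class, the gap at B3LYP/def2-SVP carries over to B3LYP-D3(BJ)/def2-SVP as it is, within 1.8 kcal/mol in eight cases of ten; a barrier by itself moves by 9.3 kcal/mol in the median, at least twice as far as a gap (0.6 kcal/mol); the 1.8 kcal/mol comes from the spread of the gaps' moves and holds nothing of the error of either level. With 1.3 kcal/mol, the move of this pair's gap lies within the 1.8 kcal/mol that eight of ten keep; the pair's order holds: the difluoromethyl member has the lower barrier at B3LYP/def2-SVP and at B3LYP-D3(BJ)/def2-SVP.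

How often such an estimate holds was counted on some computed cases of the class; for further cases it may hold less often.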